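How do these two molecules join up, and how high is the barrier on the way?

Start with what the drawing shows: `C1CC1[C:10]([CH:7]=[C:4]=[O:2])=[O:6].FC(F)(F)[CH:9]=[O:8]>>FC(F)(F)[C@H:9]1[O:6][C:10](C2CC2)=[CH:7][C:4](=[O:2])[O:8]1`. On the left, C10 carries the cyclopropyl group and a double bond to O6. C10 is joined to C7, and C7 is joined to C4, the central carbon of the ketene unit, which has its double bond to O2. In the partner, C9 carries the trifluoromethyl group and a double bond to O8. The step drawn here, read from left to right, is a [4+2] cycloaddition of an alpha-oxoketene with a carbonyl compound to a 1,3-dioxin-4-one. Two bonds form, O6-C9 and C4-O8, and none is drawn as breaking. Along with them, C10-C7 rises to a double bond, O6-C10 drops to a single bond, C7-C4 drops to a single bond and C9-O8 drops to a single bond.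

Before any calculation, a reader of these structures would reason as follows. The forecaster reasoned that C4 would be the most electrophilic site and that O8 would reach it in the opening contact. The forecaster argued that the trifluoromethyl group would slow that contact somewhat. It reasoned that the same group would make C9 highly electrophilic and would ease the attack of O6 on C9. It thought that the cyclopropyl group on C10 would make O6 a better nucleophile. The forecaster concluded that C4-O8 would change before O6-C9, on a path in two stages through one transition state. It judged that this transition state would be central. It also guessed a figure for the barrier above the complex of the two partners.

Now let us follow the path itself, step by step. Unless something else is named, an energy here is an electronic energy at B3LYP-D3(BJ)/def2-SVP in the gas phase, and a barrier is counted from the complex of the two partners. By bond order is meant the Wiberg bond order in the IAO basis.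

Keep your eye on O6-C9 and C4-O8: 2% into the stretch of the path in which the bonds change, the electronic energy at B3LYP-D3(BJ)/def2-SVP in the gas phase stands at 3.3 kcal/mol above the complex of the two partners; O6-C9 is 2.27 Å long (bond order 0.11), C4-O8 is 2.52 Å long (0.04).

Where does the transition state lie? The transition state lies at 40% of the stretch of the path in which the bonds change. The blind forecast that the transition state would be central does not hold: judged by how far the bond changes have come at the transition state, 22% on average (under 40% early, over 60% late), the transition state is early; the per cent of the stretch says where it lies on the way, which is another measure. On the shape of the path, the blind forecast that the path would run in two stages does not hold: the path runs in one stage.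

In what sequence do the two new bonds change? The forecast that C4-O8 would change before O6-C9 along the path is one that the numbers lean against: they put O6-C9 ahead, though not by enough on every measure for a firm call. For the two bonds themselves, O6-C9 reaches half of its change at 59% of the stretch of the path in which the bonds change, and C4-O8 reaches half of its change at 66% of that stretch.

How high is the transition state, then? The calculation gives a barrier in electronic energy above the complex of the two partners at ωB97M-V/def2-TZVP//B3LYP-D3(BJ)/def2-SVP in the gas phase that comes to 8.2 kcal/mol. Next to it stands a barrier in electronic energy above the complex of the two partners at B3LYP-D3(BJ)/def2-SVP in the gas phase that comes to 5.3 kcal/mol. The blind forecast of 10.0 kcal/mol for the barrier in electronic energy above the complex of the two partners at B3LYP-D3(BJ)/def2-SVP in the gas phase was 4.7 kcal/mol too high.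

Now look once more at O6-C9 and C4-O8: 97% into the stretch of the path in which the bonds change, the electronic energy at B3LYP-D3(BJ)/def2-SVP in the gas phase stands at 17.9 kcal/mol below the complex of the two partners; O6-C9 is 1.44 Å long (bond order 0.89), C4-O8 is 1.44 Å long (0.88). The point at 97% of that stretch is not the path's end: its energy stands 7.5 kcal/mol above the minimum at the product end of the path. The path as a whole carries a -25.4 kcal/mol reaction energy in electronic energy between the minima at the two ends of the path at B3LYP-D3(BJ)/def2-SVP in the gas phase.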